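`COC(=O)C[C:4]#[N+:8][S-:7].C[C:9]#[C:1]C(F)(F)F`

In every member of this series a group stands on C4, the carbon end of a chain of three atoms, C4, N8 and S7, with a formal plus charge on N8 and a formal minus charge on S7. The partner is in every case the alkyne `C[C:9]#[C:1]C(F)(F)F`, whose C9 bears a methyl group and whose C1 bears a trifluoromethyl group. The reaction of the (methoxycarbonyl)methyl member is drawn as `COC(=O)C[C:4]#[N+:8][S-:7].C[C:9]#[C:1]C(F)(F)F>>COC(=O)C[c:4]1[n:8][s:7][c:1](C(F)(F)F)[c:9]1C`. Two bonds form in the same step: C4-C9 joins the carbon end of the chain to the methyl-bearing alkyne carbon, and S7-C1 joins the sulfur end to the carbon that holds the trifluoromethyl group. C4-N8 and C9-C1 are drawn as triple bonds in the reactants and as ring bonds in the product. The product ring has five atoms: three carbons, one nitrogen and one sulfur.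

The group on C4 is the one thing that varies. In `COC(=O)C[C:4]#[N+:8][S-:7]` a methylene carbon stands between C4 and the ester group. The other three members form a group of their own, each with a benzene ring bonded directly to C4. In `[S-][N+]#Cc1ccc(Cl)cc1` a chlorine sits on the ring carbon opposite the point of attachment. In `Fc1ccccc1C#[N+][S-]` a fluorine sits on the ring carbon next to the point of attachment. In `[S-][N+]#Cc1ccccc1` the ring bears no further group.

The forecaster reasoned that the trifluoromethyl group would make the alkyne electron-poor and that the three-atom dipole would act as the donor. The barrier should then fall as the dipole becomes more nucleophilic at C4 and S7. The forecaster judged that the (methoxycarbonyl)methyl member would have the lowest barrier, because its dipole would lack conjugation with a ring. The three aryl dipoles should gain conjugative stabilization, and that should raise their barriers. The phenyl member was expected to come next, with the most electron-rich dipole of the three. The 2-fluorophenyl member should sit above it, with inductive withdrawal close to C4 and a fluorine near the forming C4-C9 bond. The 4-chlorophenyl member was expected to have the highest barrier, with the chlorine mistakenly taken to withdraw through the whole conjugated path to C4; in fact it withdraws inductively and is a weak donor by conjugation.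

Here the level is ωB97M-V/def2-TZVP//B3LYP-D3(BJ)/def2-SVP in the gas phase, energies are told in electronic energy and a barrier is measured from the separated molecules, save where something else is named. The blind forecast that the barriers would rise in the order the (methoxycarbonyl)methyl member, the phenyl member, the 2-fluorophenyl member and the 4-chlorophenyl member stays open: the calculation does not settle it: in rising order of the barrier in electronic energy above the separated molecules at ωB97M-V/def2-TZVP//B3LYP-D3(BJ)/def2-SVP in the gas phase: the (methoxycarbonyl)methyl member, 10.6 kcal/mol, and the 2-fluorophenyl member, 10.7 kcal/mol, and the 4-chlorophenyl member, 11.0 kcal/mol, and the phenyl member, 11.0 kcal/mol, about the same. The calculation finds a range of 0.4 kcal/mol between the lowest and the highest value of the barrier in electronic energy above the separated molecules at ωB97M-V/def2-TZVP//B3LYP-D3(BJ)/def2-SVP in the gas phase in the series.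

Does any other quantity change from member to member? Now the reaction energies. Closing the ring in the ester-bearing chain gives a reaction energy for the (methoxycarbonyl)methyl member of -89.8 kcal/mol in electronic energy between the separate, relaxed molecules of the two sides at ωB97M-V/def2-TZVP//B3LYP-D3(BJ)/def2-SVP in the gas phase. With the chlorine on the ring, the calculation arrives at a reaction energy for the 4-chlorophenyl member of -85.9 kcal/mol in electronic energy between the separate, relaxed molecules of the two sides at ωB97M-V/def2-TZVP//B3LYP-D3(BJ)/def2-SVP in the gas phase. The fluorine-bearing ring brings a reaction energy for the 2-fluorophenyl member of -86.9 kcal/mol in electronic energy between the separate, relaxed molecules of the two sides at ωB97M-V/def2-TZVP//B3LYP-D3(BJ)/def2-SVP in the gas phase. The unadorned ring comes with a reaction energy for the phenyl member of -85.1 kcal/mol in electronic energy between the separate, relaxed molecules of the two sides at ωB97M-V/def2-TZVP//B3LYP-D3(BJ)/def2-SVP in the gas phase.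

By bond order is meant the Wiberg bond order in the IAO basis, by charge the IAO charge, at B3LYP-D3(BJ)/def2-SVP. The next quantity is the charge on S7, the atom that takes up the new bond to C1. The calculation places S7 with a charge of 0.07 e at the transition state of the (methoxycarbonyl)methyl member beside S7 with a charge of 0.09 e at the transition state of the 4-chlorophenyl member. The two remaining members have S7 with a charge of 0.10 e at the transition state of the 2-fluorophenyl member and S7 with a charge of 0.09 e at the transition state of the phenyl member.

How far have the two new bonds come at the saddle point? The transition state is early in all four members. C4-C9 has made 16% of its change in bond order at the transition state of the (methoxycarbonyl)methyl member, and S7-C1 has made 18% of its change in bond order. C4-C9 has made 16% of its change in bond order at the transition state of the 4-chlorophenyl member, and S7-C1 has made 21% of its change in bond order. C4-C9 has made 17% of its change in bond order at the transition state of the 2-fluorophenyl member, and S7-C1 has made 20% of its change in bond order. C4-C9 has made 17% of its change in bond order at the transition state of the phenyl member, and S7-C1 has made 21% of its change in bond order. S7-C1 and C4-C9 are about equally far along at the transition state of the (methoxycarbonyl)methyl member, and at the transition state of the 2-fluorophenyl member, S7-C1 and C4-C9 are about equally far along.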